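Notes, reading the drawing: `c1(cc(-n2ncc(=O)[nH]c2=O)cc(C)c1Oc1cc(S(N2CCN(C)CC2)(=O)=O)c([c:2]c1)OC[CH:5]=[CH2:8])Cl>>c1c([nH]c(=O)n(-c2cc(C)c(c(Cl)c2)Oc2cc(c3[c:2]([C@@H:5](CO3)[CH2:8])c2)S(=O)(=O)N2CCN(CC2)C)n1)=O`. C2 is the radical carbon of the ring, bonded to the ring carbon that carries the allyl ether oxygen. The neighbour on the other side of that oxygen-bearing carbon holds the sulfonyl group with its piperazine. C5 is the inner alkene carbon of the allyl group, and C8 is its terminal methylene carbon. C5-C2 forms and C8-C5 turns into a single bond, and in the product the radical centre stands on C8.

In kind, the step is an attack of an aryl radical on an allyl group that closes a five-membered ring.

The forecaster reasoned that the aryl radical was very reactive. It argued that trading an alkene pi bond for a strong carbon-carbon sigma bond should release a lot of energy, so the transition state should be early and the barrier small. The forecaster thought that the barrier would come mainly from twisting the allyl group toward the radical orbital. The forecaster judged that the sulfonamide group should make the radical slightly more electrophilic and lower the barrier a little. The forecaster expected a long forming bond in an early transition state, though it thought the constrained ring would keep that bond a little shorter than in an intermolecular addition.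

Now the geometry. The optimised structure shows a C5-C2 distance of 2.36 Å at the saddle point, and the same bond appears as C5-C2 at 1.52 Å at the end of the path. The blind guess of 2.27 Å for C5-C2 in the transition structure turned out 0.09 Å too short. Over on the alkene side, the three structures give C8-C5 measuring 1.32 Å at the start of the path, C8-C5 at 1.34 Å at the saddle point and C8-C5 at 1.48 Å at the path's end.

Then the energies. Barriers start from the path's first minimum, as gas-phase electronic energy. The neural network potential OrbMol v2 yielded both energies and geometries. This step has a barrier of 1.6 kcal/mol. The blind guess of 5.5 kcal/mol for the barrier was 3.9 kcal/mol too high. Where does the step end? The computation gives a -36.2 kcal/mol reaction energy from one end of the path to the other. The path began from a single starting conformer. The potential stands in for ωB97M-V with def2-TZVPD.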